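`CC(C)[C:4]1=[CH:6][C@H:3](C)[C:9](=[O:2])[CH2:5]1>>CC(C)[C:4](/[CH:6]=[CH:3]/C)=[CH2:5].[C-:9]#[O+:2]`

`C[C@H:3]1[CH:6]=[C:4](C=O)[CH2:5][C:9]1=[O:2]>>C/[CH:3]=[CH:6]/[C:4](C=O)=[CH2:5].[C-:9]#[O+:2]`

The two reactions drawn here belong to one class: read from left to right, each is a cheletropic loss of carbon monoxide from a cyclic ketone to a diene.

One change between the two structures: the isopropyl member carries an isopropyl group on C4, the formyl member a formyl group on that same atom. The rest of the drawing is shared, and the atom labels are the same in both. Each reactant is a five-membered cyclic ketone with one carbon-carbon double bond in the ring. Going round it: C9 is the carbonyl carbon, double-bonded to O2; C3 is a stereocentre carrying a methyl group; C6 bears one hydrogen and is double-bonded to C4; C4 holds the varied group; C5 is the methylene that closes back to C9.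

Two bonds break, C3-C9 and C5-C9, and C9 leaves the ring with O2 attached. No new bond joins atoms that were apart. C3-C6 rises to a double bond, C4-C5 rises to a double bond, C9-O2 rises to a triple bond, and C4-C6 drops to a single bond.

Position of the varied group, for my own reference: C4 is no end of a breaking bond. It is bonded to C5, which is an end of C5-C9, and it stands in both C4-C5 and C4-C6.

Products: carbon monoxide from C9 and O2, plus an open-chain diene with C5 as its methylene end, the methyl group on C3, C3-C6 drawn trans, and the varied group on C4.

Electronic energy and the level B3LYP-D3(BJ)/def2-SVP hold for every barrier here; no structure is optimised anew in the solvent model: the geometries are the gas-phase ones; a barrier means, for both members, the height above the reactant at its lowest located minimum; two barriers that lie 1.0 kcal/mol or less apart count as too close to call.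

The isopropyl member comes to a barrier of 52.7 kcal/mol in the gas phase, the formyl member to one of 49.6 kcal/mol, a gap of 3.1 kcal/mol with the formyl member as the lower.

In a conductor-like polarizable continuum model of toluene one finds a barrier of 53.8 kcal/mol for the isopropyl member and of 50.6 kcal/mol for the formyl member, a gap of 3.2 kcal/mol with the formyl member as the lower.

From the gas phase to the conductor-like model of toluene the isopropyl member's barrier moves by +1.1 kcal/mol and the formyl member's by +1.0 kcal/mol; with its sign, as the formyl member's barrier less the isopropyl member's, the gap reads -3.1 kcal/mol and then -3.2 kcal/mol: a move of 0.1 kcal/mol.

Taking the counted pairs of the class together, 320 pairs of 264 reactions, 1.1 kcal/mol is the median size of a barrier's move and 0.1 kcal/mol that of a gap's; eight of ten gaps move by 0.3 kcal/mol or less; counted over the 131 pairs whose gap is called in the gas phase: the same order in the conductor-like model of toluene in 122, the other order in none, too close to call in 9; this pair is among those counted.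

Where a further pair of the class comes in, the gap in the gas phase carries over to the conductor-like model of toluene as it is, within 0.3 kcal/mol in eight cases of ten; the barriers themselves move at least twice as far: 1.1 kcal/mol in the median against 0.1 kcal/mol; what is counted is how the change of medium carries through a pair, not the error of the continuum model.

The gap of this pair moves by 0.1 kcal/mol, which lies within the 0.3 kcal/mol of eight in ten; the order of the two holds, with the formyl member the lower in the gas phase as in the conductor-like model of toluene.

How often such an estimate holds was counted on some computed cases of the class; for further cases it may hold less often.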